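`C[N+:5](=[CH2:7])[C-:6](C#N)[CH:1]=[O:3]>>C[N:5]1[CH2:7][O:3][CH:1]=[C:6]1C#N` and `C[N+:5](=[CH2:7])[C-:6](C#N)[C:1](C1CC1)=[O:3]>>C[N:5]1[CH2:7][O:3][C:1](C2CC2)=[C:6]1C#N`.

The two reactions shown share their class: either one, taken from left to right as drawn, is a ring closure of an acyl azomethine ylide to a 4-oxazoline.

In both the hydrogen member and the cyclopropyl member, the atoms N5, C7, C6, C1 and O3 take the same part, and the drawn change among them is identical. The left-hand side of each reaction is an open-chain acyl azomethine ylide: N5 carries a formal positive charge and a double bond to the methylene carbon C7, C6 carries a formal negative charge and a single bond to N5, and C1 is joined to C6 by a single bond and to O3 by a double bond. The right-hand side of each reaction is a neutral five-membered ring holding one nitrogen and one oxygen. The new bond is C7-O3, absent from the left-hand side. C6-C1 rises to a double bond, N5-C7 drops to a single bond, and C1-O3 drops to a single bond. No pair of atoms bonded on the left-hand side is unbonded on the right-hand side, and the formal charges on N5 and C6 are gone. The one group changed is the substituent on C1: a hydrogen atom in the hydrogen member, a cyclopropyl group in the cyclopropyl member. On each side of each reaction it stands directly on C1, an atom whose bonds change.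

What is compared throughout is the electronic reaction energy in the gas phase; the same structures, those optimised at B3LYP-D3(BJ)/def2-SVP, are used at both levels; lower means more negative or less positive, and a lower member is named only where the two differ by more than 1.0 kcal/mol; both reaction energies are defined alike: the difference between the reactant and the product, each at its lowest located minimum, with the left-hand side subtracted.

The hydrogen member's reaction energy at B3LYP/def2-SVP amounts to -0.8 kcal/mol, the cyclopropyl member's to -2.2 kcal/mol; the two differ by 1.4 kcal/mol, with the cyclopropyl member the lower.

For the reaction energy at B3LYP-D3(BJ)/def2-SVP the calculation returns -0.3 kcal/mol for the hydrogen member and -1.5 kcal/mol for the cyclopropyl member: the cyclopropyl member is lower in reaction energy by 1.2 kcal/mol.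

The cyclopropyl member's reaction energy less the hydrogen member's equals the energy of an exchange on paper, in which the cyclopropyl member's reaction runs forwards and the hydrogen member's backwards.

As the level changes, the hydrogen member's reaction energy shifts by +0.5 kcal/mol, the cyclopropyl member's by +0.7 kcal/mol; the difference reads -1.4 kcal/mol at B3LYP/def2-SVP and -1.2 kcal/mol at B3LYP-D3(BJ)/def2-SVP and so changes by 0.2 kcal/mol.

For 30 counted pairs from 33 reactions of the class, 0.5 kcal/mol is the median size of a difference's change, 0.5 kcal/mol that of a reaction energy's shift; in eight pairs out of ten the change is 0.8 kcal/mol or less; ranking is possible at B3LYP/def2-SVP for 22 pairs: at B3LYP-D3(BJ)/def2-SVP the ranking comes out the same in 22, opposite in none, too close to call in none; the pairs counted for the class include this pair.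

For one more pair from the class, the difference at B3LYP/def2-SVP serves as the estimate at B3LYP-D3(BJ)/def2-SVP, to within 0.8 kcal/mol eight times out of ten; of the 22 ranked pairs the ranking survives in 22; here the difference is no steadier than a single reaction energy, whose median shift is 0.5 kcal/mol against 0.5 kcal/mol; the accuracy of either level is not what these counts test.

This pair's own difference changes by 0.2 kcal/mol between the two settings, within the rule's 0.8 kcal/mol; the ranking is the same both times: the cyclopropyl member lies lower at B3LYP/def2-SVP and at B3LYP-D3(BJ)/def2-SVP.

How often such an estimate holds was counted on some computed cases of the class; for further cases it may hold less often.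

On the same geometries the more reliable ωB97M-V/def2-TZVP gives reaction energies of -7.3 kcal/mol for the hydrogen member and -7.9 kcal/mol for the cyclopropyl member.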